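`C[B:5](C)[CH2:3][C:2](c1cccc(Cl)c1)=[O:4]`

On the left of the drawing, boron B5 carries two methyl groups and the methylene carbon C3, and next to C3 stands the carbonyl carbon C2, which bears O4 and an aryl ring with a chlorine meta to C2: `C[B:5](C)[CH2:3][C:2](c1cccc(Cl)c1)=[O:4]>>C[B:5](C)[O:4][C:2](c1cccc(Cl)c1)=[CH2:3]`.

As drawn, from left to right, this step is a 1,3-shift of boron from carbon to oxygen in an alpha-boryl ketone.

The left-hand molecule is a ketone with a dimethylboryl group on the carbon next to its carbonyl; its C3 holds two hydrogens, B5 and C2. The right-hand molecule is a boron enolate: a terminal methylene C3 is doubly bonded to C2, and C2 bears the aryl ring and O4. In the ketone, O4 is bonded to C2 alone; in the enolate it has two neighbours, C2 and B5. Both sides are neutral molecules made of the same atoms, with no formal charge anywhere in the drawing. One bond is new on the product side: B5-O4 forms. One bond is gone: B5-C3 breaks. In the chain between those two boron contacts, C3-C2 rises to a double bond and C2-O4 drops to a single bond.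

Each reaction energy is taken between the reactant and the product, each at its lowest located minimum; all energies are electronic energies in the gas phase; only the level of the energy changes: the geometries are those of B3LYP-D3(BJ)/def2-SVP. For this step the calculation gives a reaction energy of -18.6 kcal/mol at M06-2X/def2-TZVP and of -15.8 kcal/mol at ωB97M-V/def2-TZVP; that is a shift of +2.8 kcal/mol. In this class, with 68 steps counted, the shift has a median of +2.8 kcal/mol, eight of ten from +2.5 kcal/mol to +3.6 kcal/mol; this step is among those counted and lies inside that span. For a further step in this class, its reaction energy at M06-2X/def2-TZVP plus 2.8 kcal/mol stands for the one at ωB97M-V/def2-TZVP, give or take 0.8 kcal/mol, as far as that span reaches from the median; that margin is on the change of level alone. Worked on this step, -18.6 kcal/mol plus 2.8 kcal/mol makes -15.8 kcal/mol: the value at ωB97M-V/def2-TZVP, to the tenth.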